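In `c1ccc([S@:5]([S:6][CH3:1])=[O:9])nc1>>[CH2:1]=[S:6].c1ccc([S:5][OH:9])nc1`, H1-O9 forms. H1-C1 breaks. S6-S5 breaks.

The step drawn here, read from left to right, is a syn elimination of a thiosulfinate over five centres, giving a thiocarbonyl compound and a sulfenic acid.

What does the starting molecule hold at its reacting atoms? In `[CH3:1][S:6][S@:5](=[O:9])c1ccccn1` a chain of atoms runs from C1 through S6 to S5 and on to O9. C1 is a methyl carbon, with H1 as one of its three hydrogens and S6 as its one other neighbour. S6 has two neighbours, C1 and S5. S5 is a stereocentre as drawn: it bears S6, a double bond to O9, and a pyridine ring, joined through the ring carbon next to the ring nitrogen. O9 has S5 as its one neighbour.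

How do the reacting atoms stand at the saddle point? H1, C1, S6, S5 and O9 form a ring of five atoms there.

What is new in the two products? C1-S6 rises to a double bond in `[CH2:1]=[S:6]`, where C1 bears two hydrogens. S5-O9 drops to a single bond in `[OH:9][S:5]c1ccccn1`, where S5 bears the pyridine ring and O9, and O9 bears the former H1.

One level throughout, B3LYP-D3(BJ)/def2-SVP, geometries and harmonic frequencies included; 298.15 K, an ideal gas at 1 atm; in this class one molecule passes through the saddle point; each barrier is taken from the reactant at its lowest located minimum.

Three terms lead from the electronic barrier to the free energy of activation: zero-point energy, thermal enthalpy, and minus the temperature times the entropy, each as a change.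

A correction of -2.8 kcal/mol leads from this step's barrier of 16.6 kcal/mol in electronic energy to 13.8 kcal/mol in free energy.

Among 32 steps of this class the correction runs from -3.8 kcal/mol to -2.8 kcal/mol in four cases of five, with -3.3 kcal/mol as its median; the step told here lies at the upper end of that range.

On a further step of the class take 3.3 kcal/mol off the electronic barrier and keep a margin of 0.5 kcal/mol: that held in at least four of five counted steps.

Tried on this step: 16.6 kcal/mol with 3.3 kcal/mol taken off comes to 13.3 kcal/mol; the calculation gives 13.8 kcal/mol: 0.5 kcal/mol off, inside the margin. The def2-SVP basis is too small for the bonds of oxidised sulfur. With the geometries unchanged, a better level, ωB97M-V/def2-TZVP, gives this step an electronic barrier of 28.0 kcal/mol.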